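`C[C:6]([CH3:8])=[C:10](C)[CH-:3][N+:7]#[C:1]c1cccc(F)c1>>C[C:6](=[CH2:8])/[C:10](C)=[CH:3]\[N:7]=[CH:1]\c1cccc(F)c1`

`C[C:6]([CH3:8])=[C:10](C)[CH-:3][N+:7]#[C:1]C#N>>C[C:6](=[CH2:8])/[C:10](C)=[CH:3]\[N:7]=[CH:1]\C#N`

The two reactions shown share their class: either one, taken from left to right as drawn, is a [1,6] shift of hydrogen from a methyl group, cis to the dipole on the far carbon of the vinyl group, to the nitrile carbon of a C-vinyl nitrile ylide, giving a 2-azatriene.

One swap separates the two reactions: the group on C1 is a 3-fluorophenyl ring in the 3-fluorophenyl member and a cyano group in the cyano member. Everything else in the drawings is shared, so one account of the bonds covers both.

Left-hand side, then: a nitrile ylide, with a formal plus on N7 and a formal minus on C3. C1 is the nitrile carbon; it carries the group and has no hydrogen. C3 is joined to C10, C10 is double-bonded to C6, and C6 carries the methyl carbon C8, which holds H8.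

Right-hand side: a neutral chain with no formal charges. H8-C1 is the new bond, and H8-C8 is lost. C8-C6 rises to a double bond, C10-C3 rises to a double bond, and C6-C10 drops to a single bond. The carbon-nitrogen triple bond of the ylide is drawn as a double bond here.

Where the group sits: directly on C1 on both sides, in both members, so it stands on an atom whose bonds change. In the 3-fluorophenyl member a ring carbon is the attached atom; in the cyano member it is the cyano carbon. On the right-hand side, H8 shares C1 with the group.

Structures are not part of the comparison: reactants and products are those of B3LYP-D3(BJ)/def2-SVP, and so are the harmonic frequencies; neither the level nor the medium changes: each number is a reaction energy at B3LYP-D3(BJ)/def2-SVP in the gas phase; two reaction energies within 1.0 kcal/mol of each other are too close to call; otherwise the more negative one is named as the lower; right-hand side less left-hand side, taken between the reactant and the product, each at its lowest located minimum: that is either member's reaction energy; the conditions behind a free energy are an ideal gas at 1 atm for each molecule, and 298.15 K.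

In electronic energy, -25.9 kcal/mol is computed as the reaction energy of the 3-fluorophenyl member, -20.3 kcal/mol as that of the cyano member: the 3-fluorophenyl member is lower in reaction energy by 5.6 kcal/mol.

In free energy the 3-fluorophenyl member shows a reaction energy of -22.4 kcal/mol, the cyano member one of -18.0 kcal/mol: a difference of 4.4 kcal/mol, and the 3-fluorophenyl member lies lower.

The difference, the cyano member's reaction energy less the 3-fluorophenyl member's, is itself a reaction energy: that of a formal exchange, the cyano member's reaction run forwards and the 3-fluorophenyl member's run backwards.

The 3-fluorophenyl member's reaction energy shifts by +3.5 kcal/mol between electronic energy and free energy; the cyano member's shifts by +2.3 kcal/mol: the difference goes from +5.6 kcal/mol to +4.4 kcal/mol, a change of 1.2 kcal/mol.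

In this class, where 123 pairs of 113 reactions are counted, by size, reaction energies shift by 2.1 kcal/mol in the median and differences change by 0.5 kcal/mol; eight in ten differences change by no more than 1.0 kcal/mol; 88 pairs can be ranked in electronic energy, and in free energy the ranking is unchanged in 78, reversed in none and lost, as too close, in 10; this pair is one of the pairs counted for the class.

Given a further pair from this class, take the difference as it stands in electronic energy and use that value in free energy: eight pairs out of ten stay within 1.0 kcal/mol; the lower member stays the lower in 78 of 88 pairs that can be ranked; one reaction energy alone shifts by 2.1 kcal/mol in the median, at least double the 0.5 kcal/mol of a difference; what is measured is the change of the kind of energy, not the error of the harmonic treatment.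

For this pair the rule is off by 1.2 kcal/mol, a miss outside the 1.0 kcal/mol that covers eight pairs in ten; the ranking is the same both times: the 3-fluorophenyl member lies lower in electronic energy and in free energy.

How often such an estimate holds was counted on some computed cases of the class; for further cases it may hold less often.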